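The problem as it is set: hydrogen adds to a hydroxy-substituted alkynoic acid, `O[C:9]#[C:4][C:8](O)=[O:2].[H][H]>>O[CH:9]=[C:4]=[C:8](O)[OH:2]`. How high is the barrier, and which of the bonds Ha-Hb and C9-Hb is further along at the transition state? The convention for the answer: barriers are counted from the separate reactants, each as the data set optimised it on its own; unless something else is named they are given in electronic energy, in the gas phase, at B3LYP-D3/TZVP. The energies are the RGD1 data set's own, at B3LYP-D3/TZVP; the set assigned the saddle point to this reaction with a trained classifier and reports no path followed from it at a DFT level; bond orders and charges are ours, at B3LYP-D3(BJ)/def2-SVP on the data set's geometries.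

What has to be known to begin with is which bonds change. That can be read off the drawn structures. In the reactant `[O:2]=[C:8](O)[C:4]#[C:9]O`, C9 carries a hydroxyl group and is triply bonded to C4, C4 is singly bonded to C8, and C8 carries a hydroxyl group and the doubly bonded O2. In the product `O[CH:9]=[C:4]=[C:8](O)[OH:2]`, C9 holds Hb and O2 holds Ha. Between the two pictures C9-Hb forms, O2-Ha forms and Ha-Hb breaks. C8-O2 drops to a single bond, C8-C4 rises to a double bond, and the triple bond at C9 is drawn as a double bond in the product. The reacting atoms C9, C4, C8, O2, Ha and Hb close a ring of six atoms at the transition state.

What would one guess from the structures alone? The forecaster reasoned that six electrons shifting around this ring should cost less than adding hydrogen to a lone multiple bond. The forecaster pictured the hydrogen molecule as split unevenly, with Ha expected to reach O2 as a proton-like atom and Hb expected to reach C9 as a hydride-like one. The forecaster thought that the acid group should help C9 to take up Hb, while the hydroxyl group on C9 should work against that. For the geometry, the forecaster expected a clearly stretched bond between the two hydrogens and a still long contact from C9 to Hb.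

How high is the climb, then? The calculation gives a 40.3 kcal/mol barrier in electronic energy at B3LYP-D3/TZVP in the gas phase (above the separate reactants, each as the data set optimised it on its own). On that number, the blind forecast of 47.0 kcal/mol for the barrier in electronic energy at B3LYP-D3/TZVP in the gas phase (above the separate reactants, each as the data set optimised it on its own) came out 6.7 kcal/mol too high. What lies on the other side? The calculation gives a reaction energy of -15.9 kcal/mol in electronic energy at B3LYP-D3/TZVP in the gas phase (between the molecules of the two sides, each as the data set optimised it on its own). For the way back it gives a reverse barrier of 56.2 kcal/mol in electronic energy at B3LYP-D3/TZVP in the gas phase (above the product as the data set optimised it on its own).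

Where do the hydrogens stand at the saddle point? The calculated geometry has 1.57 Å for C9-Hb and 1.29 Å for O2-Ha and 0.98 Å for Ha-Hb at the transition state. For the carbon contact, the forecast of 1.55 Å for C9-Hb came out 0.02 Å too short, which counts as a hit. For the hydrogen molecule itself, the forecast of 1.02 Å for Ha-Hb came out 0.04 Å too long, which counts as a hit.

Distances alone do not say how far a bond has changed, and a sceptic wants a common measure. For what follows, charges are IAO charges and bond orders are Wiberg bond orders in the IAO basis, at B3LYP-D3(BJ)/def2-SVP on the data set's geometries. The calculation gives a bond order of 0.46 for Ha-Hb at the transition state and a bond order of 0.34 for C9-Hb. On how far each has come: Ha-Hb has made 54% of its change in bond order, and C9-Hb has made 36% of its change in bond order. For the third bond, O2-Ha has made 46% of its change in bond order. Is the hydrogen molecule polarised in the ring? The calculation gives a charge of -0.15 e on Hb and a charge of 0.21 e on Ha. On the question that was asked: at the transition state, Ha-Hb is further along than C9-Hb.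

Answer: a barrier of 40.3 kcal/mol in electronic energy at B3LYP-D3/TZVP in the gas phase (above the separate reactants, each as the data set optimised it on its own); Ha-Hb further along than C9-Hb at the transition state.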